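The forecaster could see the structures, the bonds that change, the level, the medium and the question asked, and it could see no number of the calculation. The step as drawn: `O=[c:7]1[o:2][n:6][c:8](-[c:3]2ccc(-c3ccncc3)o2)[o:5]1>>O=[C:7]=[O:2].c1cc(-c2cc[c:3]([N:6]=[C:8]=[O:5])o2)ccn1`. As drawn, from left to right, this step is a loss of carbon dioxide from a dioxazolone to an isocyanate (the Lossen type).

The reactant has a five-membered ring with an exocyclic oxygen on one ring carbon and a furan on the other. The furan in turn bears a pyridyl group. In the labels, C7 carries the exocyclic oxygen and is joined to O2 and O5, N6 links O2 to C8, and C8 holds the furan carbon C3. C3-N6 forms; C3-C8, N6-O2 and C7-O5 break. C7 leaves with O2 as carbon dioxide, and N6, C8 and O5 stay on the furan as the isocyanate.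

The forecaster pictured the ring opening at N6-O2 and C7-O5 with C3 moving from C8 to N6 in the same event. It reasoned that the furan would be a good migrating group, its pi system helping at a bridged saddle point. It thought the remote pyridyl group would slightly reduce that help. The forecaster concluded that the barrier would be moderately lower than with a simple alkyl group on C8. At the saddle point C3-C8 should be lengthened only modestly. C3-N6 should still be long but clearly forming. The forecaster reasoned that the nitrogen-oxygen cleavage would be advanced and that the migration would only be beginning. It also thought the large energy release would pull the saddle toward the reactant side of the migration. It concluded that the saddle point would be central overall.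

Now the calculation. Unless something else is named, barriers are counted from the reactant at its lowest located minimum and given in electronic energy, in the gas phase, at ωB97M-V/def2-TZVP//B3LYP-D3(BJ)/def2-SVP. For the whole step it has a reaction energy of -40.7 kcal/mol between the separate, relaxed molecules of the two sides, in electronic energy at ωB97M-V/def2-TZVP//B3LYP-D3(BJ)/def2-SVP in the gas phase. Getting across takes a 43.7 kcal/mol barrier above the reactant at its lowest located minimum, in electronic energy at ωB97M-V/def2-TZVP//B3LYP-D3(BJ)/def2-SVP in the gas phase. The blind forecast of 30.0 kcal/mol for the barrier in electronic energy above the reactant at its lowest located minimum at ωB97M-V/def2-TZVP//B3LYP-D3(BJ)/def2-SVP in the gas phase lies 13.7 kcal/mol under the calculated value.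

The saddle point has a single imaginary frequency of 446i cm-1. Looking at that motion bond by bond, N6-O2 makes up 43% of the stretching of the four forming and breaking bonds in the imaginary mode, and C7-O5 makes up 35% of the stretching of the four forming and breaking bonds in the imaginary mode. On the furan side, C3-N6 makes up 22% of the stretching of the four forming and breaking bonds in the imaginary mode, and C3-C8 makes up 0% of the stretching of the four forming and breaking bonds in the imaginary mode.

Next the geometry, starting from the bond that ties the furan to the ring: the calculation has a C3-C8 distance of 1.44 Å at the reactant end of the path and a C3-C8 distance of 1.49 Å at the transition state. The forecast of 1.62 Å for C3-C8 is 0.13 Å longer than the calculated value and counts as a hit. The new bond to nitrogen ends with a C3-N6 distance of 1.36 Å at the product end of the path, and the optimised saddle structure has a C3-N6 distance of 2.09 Å at the transition state. The forecast of 2.15 Å for C3-N6 is 0.06 Å longer than the calculated value and counts as a hit. The nitrogen-oxygen ring bond starts with an N6-O2 distance of 1.41 Å at the reactant end of the path and reaches an N6-O2 distance of 1.93 Å at the transition state. The other breaking ring bond goes from a C7-O5 distance of 1.39 Å at the reactant end of the path to a C7-O5 distance of 2.01 Å at the transition state.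

By bond order is meant the Wiberg bond order in the IAO basis, by charge the IAO charge, at B3LYP-D3(BJ)/def2-SVP. The calculation has O2 with a charge of -0.21 e at the reactant end of the path and O2 with a charge of -0.32 e at the transition state. The other oxygen bonded to C7 shows O5 with a charge of -0.29 e at the reactant end of the path and O5 with a charge of -0.45 e at the transition state. Comparing three of the bonds, the bond order of C3-C8 at the transition state, 0.89, is larger than that of N6-O2, 0.36, and the bond order of N6-O2 at the transition state, 0.36, is larger than that of C7-O5, 0.26.

Now the look of the saddle point. For the two bonds at C3, C3-N6 has covered 17% of the way to its product bond order at the transition state, and C3-C8 has covered 18% of the way to its product bond order. For the ring bonds, N6-O2 has covered 64% of the way to its product bond order, and C7-O5 has covered 73% of the way to its product bond order. On average the four forming and breaking bonds stand at 43% of their change in bond order. Along the path the bonds change in one stage. The blind forecast that the transition state would be central holds: the saddle point is central.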